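`CC(=O)/[CH:8]=[N+:6](/C)[O-:4].CC[C:1]#[C:2]C>>CC[C:1]1=[C:2](C)[C@@H:8](C(C)=O)[N:6](C)[O:4]1`

`CC/[CH:8]=[N+:6](/C)[O-:4].CC[C:1]#[C:2]C>>CC[C@@H:8]1[N:6](C)[O:4][C:1](CC)=[C:2]1C`

Each of the two reactions drawn here, read from left to right, is a 1,3-dipolar cycloaddition of a nitrone to an alkyne.

Both reactions share the alkyne, with its triple bond C2-C1, a methyl group on C2 and an ethyl group on C1. Both nitrones share one core: C8 is doubly bonded to N6, and N6 carries a methyl group and O4, with a formal positive charge on N6 and a formal negative charge on O4. C8 also carries one hydrogen. In both reactions two bonds form, C8-C2 and O4-C1, and as drawn no bond breaks. C8-N6 drops to a single bond, and C2-C1, a triple bond in the alkyne, is a double bond in the product. The one group that is changed stands on C8, an atom that gains a bond in the reaction: the acetyl member carries an acetyl group there, joined through its carbonyl carbon, and the ethyl member carries an ethyl group. Each product is a neutral five-membered ring of O4, N6, C8, C2 and C1, with its double bond between C1 and C2. The ring keeps the ethyl group on C1, the methyl group on C2 and the methyl group on N6, and C8 is a stereocentre in each product.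

The barriers are told in electronic energy, in the gas phase; a barrier means, for both members, the height above the separated molecules; each structure is the one optimised at B3LYP-D3(BJ)/def2-SVP, whatever the level of its energy; which barrier is the lower is said only for gaps over 1.0 kcal/mol. At B3LYP-D3(BJ)/def2-SVP, the acetyl member has a barrier of 8.4 kcal/mol and the ethyl member one of 11.6 kcal/mol; between the two lies a gap of 3.2 kcal/mol, the acetyl member being the lower. The acetyl member comes to a barrier of 13.2 kcal/mol at B3LYP-D3(BJ)/def2-TZVP, the ethyl member to one of 16.3 kcal/mol: the acetyl member has the lower one, by 3.1 kcal/mol. The acetyl member's barrier moves by +4.8 kcal/mol from B3LYP-D3(BJ)/def2-SVP to B3LYP-D3(BJ)/def2-TZVP, the ethyl member's by +4.7 kcal/mol; the ethyl member's barrier less the acetyl member's makes a gap of +3.2 kcal/mol before the change and of +3.1 kcal/mol after, a move of 0.1 kcal/mol. Over 266 counted pairs, made of 274 reactions of this class, by size, the median move is 4.9 kcal/mol for a barrier and 0.4 kcal/mol for a gap, and eight gaps of ten move by 0.8 kcal/mol or less; 183 of the pairs have a gap that is called at B3LYP-D3(BJ)/def2-SVP: at B3LYP-D3(BJ)/def2-TZVP the order is kept in 165 of these, turned round in none and too close to call in 18; this pair is among those counted. For a further pair of this class, the estimate of the gap at B3LYP-D3(BJ)/def2-TZVP is the gap at B3LYP-D3(BJ)/def2-SVP, to within 0.8 kcal/mol in eight cases of ten; a single barrier is another matter: its median move, 4.9 kcal/mol, is at least twice the gap's, 0.4 kcal/mol; how true either level is lies outside these numbers. With 0.1 kcal/mol, the move of this pair's gap lies within the 0.8 kcal/mol that eight of ten keep; the order of the two holds, with the acetyl member the lower at B3LYP-D3(BJ)/def2-SVP as at B3LYP-D3(BJ)/def2-TZVP.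

How often such an estimate holds was counted on some computed cases of the class; for further cases it may hold less often.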